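Let us put both partners on the board and read what sits where. The first is `[H]/N=[CH:8]\[CH2:5]/[CH:3]=[N:6]/[H]`: a methylene carbon, C5, joined on one side to the imine carbon C8 and on the other side to the imine carbon C3, which carries the imine nitrogen N6. Each imine carbon bears one hydrogen. The second partner is `C[C-:2]=[NH2+:1]`: C2 carries a methyl group and a formal negative charge, and its neighbour N1 carries the formal positive charge and two hydrogens, one of them H1.

Now the product, `[H]/N=[CH:8]\[CH:3]([NH2:6])[CH2:5]/[C:2](C)=[N:1]/[H]`. C5 is still a methylene carbon, but its neighbours differ. It is joined to C2, so C5-C2 forms, and its link to C8 is gone, so C5-C8 breaks. C8 now sits on C3, so C3-C8 forms. H1 has moved across: N1-H1 breaks and N6-H1 forms, which leaves N6 as an amino nitrogen on C3, and C3-N6 drops to a single bond. N1 ends as an imine nitrogen on C2.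

That gives us five bonds made or broken in a single step, and several open questions. Where on the path does the transition state lie? Do the carbon skeleton and the hydrogen move at once, or one after the other? How high is the climb?

Two conventions before we walk: the bond orders are of Wiberg's kind, in the IAO basis and the charges are IAO charges, and what follows is electronic energy at B3LYP-D3(BJ)/def2-SVP in the gas phase wherever nothing else is named, with each barrier counted from the complex of the two partners.

We begin on the reactant side of the path and look at the carbon triangle C5, C8, C3, at the distance from C5 to C2, and at where H1 stands between its two nitrogens: at 25% of the stretch of the path in which the bonds change the electronic energy at B3LYP-D3(BJ)/def2-SVP in the gas phase is 49.7 kcal/mol above the complex of the two partners, with C5-C2 at 2.35 Å (bond order 0.20), C3-C8 at 2.24 Å (0.14), N6-H1 at 1.83 Å (0.11), C5-C8 at 2.07 Å (0.48), N1-H1 at 1.04 Å (0.78).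

Where is the top? In the calculation, the transition state comes at 38% of the stretch of the path in which the bonds change. The climb comes out as a barrier of 53.9 kcal/mol in electronic energy above the complex of the two partners at B3LYP-D3(BJ)/def2-SVP in the gas phase. Beside it we write a barrier of 61.5 kcal/mol in electronic energy above the complex of the two partners at ωB97M-V/def2-TZVP//B3LYP-D3(BJ)/def2-SVP in the gas phase.

Now the question of sequence, taken pair by pair from the breaking carbon-carbon bond. As for the methylene carbon changing partners, along the path C5-C2 lags behind C5-C8. For the migrating imine carbon, along the path C5-C8 changes before C3-C8. And for the hydrogen, along the path C5-C8 changes before N1-H1, while along the path N1-H1 and N6-H1 change together.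

What remains is the product end. There we look at the same five contacts again, at whether H1 has settled on N6, and at the energy: at 98% of the stretch of the path in which the bonds change the electronic energy at B3LYP-D3(BJ)/def2-SVP in the gas phase is 34.2 kcal/mol below the complex of the two partners, with C5-C2 at 1.60 Å (bond order 0.98), C3-C8 at 1.65 Å (0.91), N6-H1 at 1.03 Å (0.81), C5-C8 at 2.54 Å (0.01), N1-H1 at 1.76 Å (0.11).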